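`C[BH-:7](C)[O+:1]=[C:3](C)CC(F)F`

In the reactant, the boron atom B7 carries two methyl groups and the hydrogen H7, and its fourth bond goes to the oxygen O1. O1 is double-bonded to the carbon C3, which carries a methyl group and a methylene group. That methylene group leads on to a terminal carbon with two fluorine atoms and one hydrogen, so the carbon bearing the fluorine atoms lies two bonds from C3. The formal charges are drawn as minus on B7 and plus on O1. The reaction as drawn is `C[BH-:7](C)[O+:1]=[C:3](C)CC(F)F>>C[B:7](C)[O:1][C@@H:3](C)CC(F)F`. As drawn, from left to right, this step is a hydride shift from boron to carbon in the Lewis adduct of a borane and a carbonyl compound.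

The borane partner is dimethylborane, and the carbonyl partner is a methyl ketone whose other substituent is the difluorinated two-carbon chain. Neither side of the reaction holds a ring. Four atoms take part in the bond changes: B7, H7, C3 and O1. H7 leaves B7 for C3, so the H7-C3 bond forms and the B7-H7 bond breaks. The C3-O1 bond drops to a single bond. B7-O1 is drawn as a single bond on both sides of the arrow. The two methyl groups on B7, the methyl group on C3 and the fluorinated chain appear in none of the bond changes. The product carries no formal charge on any atom as drawn. C3 now bears four different substituents, the former H7, O1, the methyl group and the fluorinated chain, and the product is drawn as one stereoisomer at that centre. B7 now bears three substituents, its two methyl groups and O1.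

Both barriers are electronic energies in the gas phase, counted from the reactant at its lowest located minimum, on geometries from B3LYP-D3(BJ)/def2-SVP. 12.8 kcal/mol at B3LYP-D3(BJ)/def2-SVP, 12.2 kcal/mol at B3LYP-D3(BJ)/def2-TZVP: this step's barrier moves by -0.6 kcal/mol between the two. The 151 steps of its class computed alike show -0.8 kcal/mol in the median for that change, eight of ten between -1.3 kcal/mol and -0.3 kcal/mol: this step lies inside that span. A next step of this class computed alike: its barrier at B3LYP-D3(BJ)/def2-SVP plus the class's median, give or take 0.5 kcal/mol, is what to expect at B3LYP-D3(BJ)/def2-TZVP: it held in eight of ten or more of these steps. For this step too the sum came within the allowance: 12.0 kcal/mol, 0.2 kcal/mol from its barrier at B3LYP-D3(BJ)/def2-TZVP; without the median added the miss is 0.6 kcal/mol; this step is itself among the 151 steps counted.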